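What happens to the atoms in this step, and how far can I carry its barrier over to a further step of the same class?

Begin with the groups on the reacting atoms, in the step as drawn: `CCOC(=O)[C:1]([CH2:2][O:5][CH:6]=[CH2:3])=[CH2:4]>>CCOC(=O)[C:1](=[CH2:2])[CH2:4][CH2:3][CH:6]=[O:5]`. The step drawn here, read from left to right, is a Claisen-type [3,3]-sigmatropic rearrangement of an allyl vinyl or allyl aryl ether, sulfide or amine.

The six reacting atoms carry one substituent: the ethyl ester group, bonded through its carbonyl carbon to C1. C1 also has a double bond to C4, a methylene end, and a single bond to C2, a methylene group. C2 is joined to the ether oxygen O5, and O5 to a vinyl group, whose C6 bears one hydrogen and whose C3 is a methylene end. The product is an ethyl ester with an aldehyde at the end of its chain: O5 is the carbonyl oxygen on C6, and two methylene carbons, C3 and C4, link C6 to C1. C2 is a methylene end on C1. Between these two structures, C3-C4 forms and O5-C2 breaks. C6-O5 rises to a double bond, as does C2-C1. C3-C6 drops to a single bond, as does C1-C4.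

Barriers are heights above the reactant at its lowest located minimum; no structure was relaxed in a solvent model: each such model acts on the gas-phase geometries as they are; the barriers told here are electronic energies, all at B3LYP-D3(BJ)/def2-SVP. For this step the calculation gives a barrier of 26.2 kcal/mol in the gas phase and of 25.3 kcal/mol in a conductor-like polarizable continuum model of toluene: a change of -0.9 kcal/mol. With 2,229 steps of this class counted, a median shift of -0.6 kcal/mol is found, and a span of -1.1 kcal/mol to -0.1 kcal/mol for eight of ten; this step is one of the counted; it lies within that span. Where a further step of this class comes in, to get the barrier in the conductor-like model of toluene, take 0.6 kcal/mol off the one in the gas phase; the margin on that is 0.5 kcal/mol (so far does the span reach from its median); the margin is on the shift alone, not on how true the continuum model is; more than half of the median shift is margin here (0.5 kcal/mol of 0.6 kcal/mol): the direction carries to a further step, the size much less so. With this step's own numbers the rule reads 26.2 kcal/mol less 0.6 kcal/mol, or 25.6 kcal/mol; computed in the conductor-like model of toluene, the barrier is 25.3 kcal/mol; the gap, 0.3 kcal/mol, lies inside the margin; with nothing taken off the gap would be 0.9 kcal/mol.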